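`CC(=O)c1ccc([C:6]2=[CH:4][CH2:9][O:7][C:3](=O)[CH2:1]2)cc1>>CC(=O)c1ccc([C:6]([CH:4]=[CH2:9])=[CH2:1])cc1.O=[C:3]=[O:7]`

`O=[C:3]1[CH2:1][CH:6]=[CH:4][CH2:9][O:7]1>>O=[C:3]=[O:7].[CH2:1]=[CH:6][CH:4]=[CH2:9]`

One class holds both reactions shown: taken from left to right as drawn, either one is a retro-hetero-Diels-Alder loss of carbon dioxide from a 3,6-dihydro-2-pyranone to a diene.

One thing separates the two reactions: the group on C6 is 4-acetylphenyl in the 4-acetylphenyl member and hydrogen in the hydrogen member. Each left-hand side is a single molecule, a six-membered ring with an ester group and one ring double bond. Reading round that ring from the carbonyl carbon C3, the atoms are C1, C6, C4, C9 and O7, and O7 closes back onto C3, with the double bond at C6-C4. Each right-hand side is two molecules: carbon dioxide, made up of C3, O7 and the carbonyl oxygen, and an open-chain diene running C1, C6, C4, C9.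

Two bonds break: C1-C3 and C9-O7. C1-C6 rises to a double bond, C4-C9 rises to a double bond, and O7-C3 rises to a double bond. C6-C4 drops to a single bond.

The changed group therefore stands directly on an atom whose bonds change. On the left-hand side, C6 is a ring carbon of the C6-C4 double bond, next to C1, whose bond to C3 breaks. On the right-hand side, C6 is an inner carbon of the diene, between C1 and C4. In the 4-acetylphenyl member, a benzene ring is bound to C6, and the acetyl group stands on the para carbon of that ring, outside the atoms whose bonds change.

Reaction energies are ranked with their signs, the more negative being the lower, and not ranked at 1.0 kcal/mol or less apart; the same structures, those optimised at B3LYP-D3(BJ)/def2-SVP, are used at both levels; both reaction energies are defined alike: the difference between the separate, relaxed molecules of the two sides, with the left-hand side subtracted; neither the kind of energy nor the medium changes: each number is an electronic reaction energy in the gas phase.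

The 4-acetylphenyl member has a reaction energy of 4.1 kcal/mol at B3LYP-D3(BJ)/def2-SVP, the hydrogen member one of 1.4 kcal/mol; the difference comes to 2.7 kcal/mol, and the lower value belongs to the hydrogen member.

The reaction energies at ωB97M-V/def2-TZVP are 2.6 kcal/mol (the 4-acetylphenyl member) and 1.0 kcal/mol (the hydrogen member): the hydrogen member is lower in reaction energy by 1.6 kcal/mol.

On paper, the hydrogen member's reaction forwards and the 4-acetylphenyl member's backwards add up to an exchange, whose energy is the hydrogen member's reaction energy less the 4-acetylphenyl member's.

Between B3LYP-D3(BJ)/def2-SVP and ωB97M-V/def2-TZVP the shifts in reaction energy are -1.5 kcal/mol for the 4-acetylphenyl member, -0.4 kcal/mol for the hydrogen member; the difference reads -2.7 kcal/mol at B3LYP-D3(BJ)/def2-SVP and -1.6 kcal/mol at ωB97M-V/def2-TZVP and so changes by 1.1 kcal/mol.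

From 306 reactions of this class 387 pairs were formed and counted: one reaction energy shifts by 1.3 kcal/mol and a pair's difference by 0.4 kcal/mol (median sizes); in eight pairs out of ten the difference changes by 1.2 kcal/mol at most; a lower member can be named at B3LYP-D3(BJ)/def2-SVP in 285 pairs: at ωB97M-V/def2-TZVP the same member is lower in 254, the other in none, and the call is too close in 31; that count includes this pair.

On a further pair from this class, take the difference at ωB97M-V/def2-TZVP to be its value at B3LYP-D3(BJ)/def2-SVP: within 1.2 kcal/mol of that value eight times out of ten; in 254 of the 285 ranked pairs the lower member stays the same; single reaction energies are shifted at least twice as much, 1.3 kcal/mol against 0.4 kcal/mol in the median; the counts compare one setting with the other and give no verdict on either level.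

This pair: a change of 1.1 kcal/mol in the difference, within the 1.2 kcal/mol that covers eight pairs in ten; the hydrogen member stays the lower member, at B3LYP-D3(BJ)/def2-SVP and at ωB97M-V/def2-TZVP.

How often such an estimate holds was counted on some computed cases of the class; for further cases it may hold less often.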